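The two reactants are `C[CH:4]=[N+:8]=[N-:3]` and `CC(=O)O[CH:9]=[C:5](C)C`. In the first, C4 carries a methyl group and a hydrogen and is joined to the central nitrogen N8, which is drawn with a positive formal charge; N8 in turn is joined to the terminal nitrogen N3, drawn with a negative formal charge. In the second, the alkene carbon C9 bears the oxygen of an acetate group and one hydrogen, while its neighbour C5 carries two methyl groups. The product is `CC(=O)O[C@@H:9]1[N:3]=[N:8][C@@H:4](C)[C:5]1(C)C`, a ring made of C9, N3, N8, C4 and C5.

The drawn structures fix what has to happen. C4-C5 forms and N3-C9 forms, so each end of the three-atom unit C4, N8, N3 becomes attached to one alkene carbon. C4-N8 drops to a single bond, and C5-C9 drops to a single bond. The product keeps a double bond between the two nitrogens, and both formal charges are gone. C9 and C4 become stereocentres, each holding one hydrogen, and the quaternary carbon C5 lies between them. At the transition state the reacting atoms form a ring of five atoms.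

Several things remain open. Does an intermediate lie between the reactants and the ring? How long are the two new contacts at the start of the stretch in which the bonds change, and what is the energy there? Where on that stretch does the transition state lie, and what do the two contacts look like at it? How high is the barrier?

On the matter of an intermediate, the path runs in one stage. Two conventions are needed for following that path. The charges are IAO charges and the bond orders are of Wiberg's kind, in the IAO basis. Further, energies are given in electronic energy at B3LYP-D3(BJ)/def2-SVP in the gas phase, unless something else is named, and a barrier is counted from the complex of the two partners.

The place to begin is the reactant end of the stretch, where the two contacts between the partners are the things to look at. In the calculation, at 2% of the stretch of the path in which the bonds change the electronic energy at B3LYP-D3(BJ)/def2-SVP in the gas phase is 10.8 kcal/mol above the complex of the two partners, with C4-C5 at 2.68 Å (bond order 0.05), N3-C9 at 2.63 Å (0.05).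

The next thing to look for is the top of the energy profile and the state of the same two contacts there. In the computed profile, at 38% of that stretch the energy is 20.7 kcal/mol, with C4-C5 at 2.24 Å (bond order 0.35), N3-C9 at 2.30 Å (0.29). This point is the saddle point itself: the transition state comes at 38% of the stretch of the path in which the bonds change. As a measure of its position, judged by how far the bond changes have come, the transition state is early.

The progress of each new bond beyond the top has its own marker on the path. For the carbon-carbon contact, C4-C5 is half changed at 46% of the stretch of the path in which the bonds change. For the nitrogen-carbon contact, N3-C9 is half changed at 53% of that stretch.

What remains is the height of the climb. The path's own value is a 20.7 kcal/mol barrier in electronic energy above the complex of the two partners at B3LYP-D3(BJ)/def2-SVP in the gas phase. A single-point energy on the same geometries yields a 23.0 kcal/mol barrier in electronic energy above the complex of the two partners at ωB97M-V/def2-TZVP//B3LYP-D3(BJ)/def2-SVP in the gas phase.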